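How close can a forecast made from the drawn structures alone come to the computed barrier and transition state of this step?

Let us begin with what the forecaster could see, and what not. The forecaster saw the structures, the bonds that change, the level and the medium, and it saw no number from the calculation. Here is the step as drawn: `COC[C@@H:5]([C:9](C)=[O:1])[SiH:3](C)C>>COC/[CH:5]=[C:9](\C)[O:1][SiH:3](C)C`.

The step drawn here, read from left to right, is a 1,3-shift of a silyl group from carbon to oxygen.

Read the left side first. Si3 carries a hydrogen and two methyl groups, and it is bonded to C5. C5 also bears a hydrogen, a methoxymethyl group and the carbonyl carbon C9, and C9 carries a methyl group and the double-bonded oxygen O1. On the right side Si3 stands on O1, so Si3-C5 breaks and Si3-O1 forms. Between the same atoms of the backbone, C5-C9 rises to a double bond and C9-O1 drops to a single bond.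

From there the reasoning went to energy and shape. The forecaster pictured silicon moving between C5 and O1 through a tight cyclic arrangement of Si3, C5, C9 and O1. It reasoned that such a tight cycle would be costly even in a downhill step. The forecaster argued that the silicon-oxygen bond gained would be stronger than the silicon-carbon bond lost. The forecaster expected the hydrogen on Si3 to ease the expansion of coordination at silicon. The forecaster expected both partial bonds to be stretched beyond their normal lengths at the transition state. It reasoned that the downhill drive would pull the transition state toward the reactant. The forecaster thought that the tight ring would demand bond formation all the same. It concluded that the transition state would be central.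

Now to the calculation: energies are given in electronic energy at B3LYP-D3(BJ)/def2-TZVP//B3LYP-D3(BJ)/def2-SVP in the gas phase, unless something else is named, and a barrier is counted from the minimum at the reactant end of the path. On the way from one end to the other, the path runs in one stage. Between reactant and product the calculation places a -10.4 kcal/mol reaction energy in electronic energy between the minima at the two ends of the path at B3LYP-D3(BJ)/def2-TZVP//B3LYP-D3(BJ)/def2-SVP in the gas phase. The climb to the saddle point comes out as a 28.9 kcal/mol barrier in electronic energy above the minimum at the reactant end of the path at B3LYP-D3(BJ)/def2-TZVP//B3LYP-D3(BJ)/def2-SVP in the gas phase. The blind forecast of 33.0 kcal/mol for the barrier in electronic energy above the minimum at the reactant end of the path at B3LYP-D3(BJ)/def2-TZVP//B3LYP-D3(BJ)/def2-SVP in the gas phase was 4.1 kcal/mol too high.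

Turn next to the geometry, one bond at a time. For the breaking bond the path starts with Si3-C5 measuring 1.92 Å at the reactant end of the path and passes through Si3-C5 measuring 2.26 Å at the transition state. The forecast of 2.25 Å for Si3-C5 was 0.01 Å too short, which counts as a hit.

On the oxygen side the path ends with Si3-O1 measuring 1.69 Å at the product end of the path and passes through Si3-O1 measuring 1.96 Å at the transition state. The forecast of 2.05 Å for Si3-O1 was 0.09 Å too long, which counts as a hit.

What remains is the electronic description of the saddle point, and for that, the charges are IAO charges and the bond orders are of Wiberg's kind, in the IAO basis, at B3LYP-D3(BJ)/def2-SVP. On silicon, compare Si3 with a charge of 0.96 e at the reactant end of the path and Si3 with a charge of 1.05 e at the transition state. On oxygen, compare O1 with a charge of -0.42 e at the reactant end of the path and O1 with a charge of -0.49 e at the transition state. The two bonds to silicon show a bond order of 0.43 for Si3-O1 and a bond order of 0.38 for Si3-C5. In the backbone, a bond order of 1.31 for C5-C9 stands beside a bond order of 1.40 for C9-O1.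

How far along the path does that place the saddle point? Si3-O1 has covered 56% of the way to its product bond order, and Si3-C5 has covered 54% of the way to its product bond order. Put as one figure, the two forming and breaking bonds have made 55% of their change in bond order on average. The blind forecast that the transition state would be central holds: the transition state is central.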